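Which bonds between named atoms have to be made and broken in `[CH:5]#[CH:7].COC(OC)[S:3][OH:4]>>COC(OC)[S@@:3]([CH:7]=[CH2:5])=[O:4]`? As drawn, from left to right, this step is a syn addition of a sulfenic acid to an alkyne over five centres, giving the vinyl sulfoxide.

C5-H4 and C7-S3 form, and O4-H4 breaks.

What does each molecule bring to these bonds? `[CH:5]#[CH:7]` is ethyne: C5 and C7 are joined by a triple bond, and each carries one hydrogen. `COC(OC)[S:3][OH:4]` is the sulfenic acid: S3 holds O4, which carries H4, and S3 also holds a carbon bearing two methoxy groups and one hydrogen.

What sits at the reacting atoms in `[CH2:5]=[CH:7][S@@:3](=[O:4])C(OC)OC`? C5 carries two hydrogens, the former H4 among them, and a double bond to C7. C7 carries one hydrogen and S3. S3 has three neighbours: C7, the carbon with the two methoxy groups, and O4, drawn with a double bond and no hydrogen. The drawing specifies the configuration at S3.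

The geometries are those optimised in the gas phase, and a solvent model enters by single-point energies on them; each barrier stands above the separated molecules; barriers are told in electronic energy, at B3LYP-D3(BJ)/def2-SVP. In the gas phase this step's barrier is 7.8 kcal/mol; in a conductor-like polarizable continuum model of acetonitrile it is 10.6 kcal/mol; the shift with the change of medium is +2.8 kcal/mol. Looking at all 338 counted steps of this class, the same change of medium shifts the barrier by +3.0 kcal/mol in the median, and by +2.3 kcal/mol to +3.7 kcal/mol in eight of ten; this step, itself counted, lies within that span. Where a further step of this class comes in, the barrier in the gas phase plus 3.0 kcal/mol serves as the estimate of the one in the conductor-like model of acetonitrile, plus or minus 0.7 kcal/mol, the span's greatest distance from the median; that margin is on the change of medium alone. Taking this step as the case, 7.8 kcal/mol plus 3.0 kcal/mol is 10.8 kcal/mol; in the conductor-like model of acetonitrile the calculation finds 10.6 kcal/mol; the gap, 0.2 kcal/mol, lies inside the margin; had nothing been added, 2.8 kcal/mol would lie between the two.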